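`C[C:9](=[CH2:1])[CH:2]=[O:8].C1C[CH:3]=[CH:7]1>>C[C:9]1=[CH:2][O:8][C@@H:3]2CC[C@@H:7]2[CH2:1]1`

As drawn, an enal carrying a methyl group meets the double bond of a four-membered carbocycle. Two bonds form, C1-C7 and O8-C3, and a six-membered ring containing oxygen closes onto the four-membered ring. No bond breaks outright. In the calculation the reactant end of the path is one complex in which the two partners lie side by side.

Reactant end of the path, transition state, product end: in that order, the Wiberg orders (IAO basis, at B3LYP-D3(BJ)/def2-SVP) of the bonds that change: C1-C7 0.00, 0.45, 0.99; O8-C3 0.00, 0.25, 0.95; C9-C2 1.02, 1.30, 1.78; C1-C9 1.85, 1.42, 1.02; C2-O8 1.87, 1.57, 1.06; C7-C3 1.89, 1.45, 0.97.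

C1 is the methylene end of the enal and C7 is one of the two alkene carbons of the small ring; O8 is the aldehyde oxygen and C3 is the other alkene carbon. The transition state is exo, with the reacting atoms in a ring of six, and among the bonds that form or break the one furthest along at the transition state is C1-C7, which forms, at 45% of its change in bond order; the one least far along is O8-C3, which forms, at 27%.

C1-C7 makes up 78% of the stretching of the two forming bonds in the transition state's imaginary mode (495i cm-1): the largest share.

Again reactant end, transition state, product end of the path: the labelled atoms' IAO charges, at B3LYP-D3(BJ)/def2-SVP, in e: C1 -0.25, -0.20, -0.24; C9 -0.03, -0.07, -0.07; C2 0.25, 0.16, 0.03; O8 -0.39, -0.43, -0.33; C7 -0.15, -0.15, -0.12; C3 -0.14, -0.03, 0.09.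

C3 is the ring carbon that ends up bonded to O8 in the product, with C7 and a ring methylene group as its other carbon neighbours. The computed charges show that on the way to the transition state C3 has become more positive by 0.11 e: the largest such shift among the labelled atoms.

The Wiberg orders of an atom's own changing bonds, summed at the reactant end of the path, then at the transition state, then at the product end: C3 (O8-C3 and C7-C3): 1.89, 1.70, 1.92, with its lowest value at the transition state.

For the enal and the four-membered alkene, the calculation gives a barrier of 24.2 kcal/mol in electronic energy above the separated molecules at ωB97M-V/def2-TZVP//B3LYP-D3(BJ)/def2-SVP in the gas phase.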